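The bonds to be made and broken are named by the atom labels of the reaction `N[CH:2]1C[CH:5]1[NH2:6].[NH:7]=[CH2:8]>>[H]/[N:6]=[CH:5]/C[CH:2](N)[CH2:8][NH2:7]`. A carbon-carbon bond forms, a hydrogen-nitrogen bond forms, a carbon-carbon bond breaks, a hydrogen-nitrogen bond breaks, a carbon-nitrogen single bond becomes a double bond and a carbon-nitrogen double bond becomes a single bond: this step and the other members of its class, steps that start from two molecules, taken from a public data set and computed anew, share this pattern of bonds. Membership goes by the changing bonds and by which of them share an atom, not by what else the molecules bear; the largest member has 10 non-hydrogen atoms. One reactant, `N[CH:2]1C[CH:5]1[NH2:6]`, is a cyclopropane: its three-membered ring consists of C2, C5 and an unlabelled methylene carbon. C2 and C5 each carry one hydrogen and one amino group; the nitrogen on C5 is N6, and H6 is one of the two hydrogens on N6. The other reactant, `[CH2:8]=[NH:7]`, is methanimine, with a double bond between C8 and N7; C8 carries two hydrogens and N7 carries one. C2-C8 forms and C2-C5 breaks, which opens the three-membered ring. Hydrogen H6 leaves N6 for N7: N6-H6 breaks and N7-H6 forms. C5-N6 rises to a double bond, and C8-N7 drops to a single bond. At the saddle point the reacting atoms C2, C5, N6, H6, N7 and C8 form a ring of six atoms. The product `[H]/[N:6]=[CH:5]/C[CH:2](N)[CH2:8][NH2:7]` is an open chain with a new imine end: C5 bears one hydrogen and a double bond to N6, and the new bond joins C2 to C8, which bears an amino group with N7 as its nitrogen. B3LYP-D3(BJ)/def2-SVP, gas phase, for energies, geometries and harmonic frequencies alike; in this class two molecules meet at the saddle point, and both barriers count from the separated molecules. Vibrations keep half a quantum each even at absolute zero: the zero-point energy; its change on the way to the saddle point goes into the barrier. For this step the calculation gives 32.3 kcal/mol in electronic energy and 31.8 kcal/mol with zero-point energy: its correction is -0.5 kcal/mol. 91 steps counted for the class: a median correction of -1.6 kcal/mol, four in five between -3.0 kcal/mol and -0.1 kcal/mol; this step's correction lies inside that range. For a further step of the class: its electronic barrier less 1.6 kcal/mol, margin 1.5 kcal/mol: enough in at least four of five counted steps. Applied here the rule yields 30.7 kcal/mol, the calculation 31.8 kcal/mol; that leaves 1.1 kcal/mol, which is inside the margin. This step's electronic barrier is better taken from ωB97M-V/def2-TZVP, which on the same geometries gives 46.2 kcal/mol.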